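The open chain `C/[N:1]=[C:7](N)\[C:8](C)=[CH:3]\N` runs over four reacting atoms. N1 carries a methyl group and is drawn with a double bond to C7. C7 bears an amino group and is joined by a single bond to C8. C8 bears a methyl group and is drawn with a double bond to C3, and C3 holds a hydrogen and a second amino group.

Which bonds must change to reach `C[N:1]1[C:7](N)=[C:8](C)[CH:3]1N`? The two ends of the chain join: C3-N1 forms, and a ring of four atoms closes. Inside that ring C8-C3 drops to a single bond, C7-C8 rises to a double bond, and C7-N1 drops to a single bond. All four substituents stay where they were.

What would one expect from these drawings alone? The forecaster reasoned that the ends of the chain would have to twist toward each other for the new bond to grow while a small ring is being made. It thought that the closed product would lie above the open chain in energy, so the transition state should look like the ring and come late. The forecaster judged that both amino groups push electrons into the chain, and wrongly concluded that neither end would be polarised against the other; in fact both groups push toward N1, making that end electron-rich relative to C3. From that mistaken premise it expected no help from the substituents for the barrier, which should then be that of an unassisted closure. The forecaster assumed that the lone pair on N1 would not attack C3 on its own, so bond making and the shift of the double bonds should run in one stage.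

Two conventions are needed to follow the path. For energies, unless something else is named, an energy here is an electronic energy at B3LYP-D3(BJ)/def2-SVP in the gas phase, and a barrier is counted from the minimum at the reactant end of the path. For the bonds, charges are IAO charges and bond orders are Wiberg bond orders in the IAO basis.

Where do N1 and C3 stand in the opening part of the stretch? The calculation gives a point there: 27% into the stretch of the path in which the bonds change, the electronic energy at B3LYP-D3(BJ)/def2-SVP in the gas phase stands at 34.6 kcal/mol above the minimum at the reactant end of the path; C3-N1 is 2.41 Å long (bond order 0.18).

How high is the top? The calculation gives a barrier in electronic energy above the minimum at the reactant end of the path at B3LYP-D3(BJ)/def2-SVP in the gas phase that comes to 41.0 kcal/mol. On the same geometries the second method gives a barrier in electronic energy above the minimum at the reactant end of the path at ωB97M-V/def2-TZVP//B3LYP-D3(BJ)/def2-SVP in the gas phase that comes to 43.2 kcal/mol. On the height: the blind forecast of 38.0 kcal/mol for the barrier in electronic energy above the minimum at the reactant end of the path at B3LYP-D3(BJ)/def2-SVP in the gas phase came out 3.0 kcal/mol too low.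

Where on the stretch does that top lie? By the calculation, the transition state comes at 52% of the stretch of the path in which the bonds change. The new bond has its own mark close by: C3-N1 reaches half of its change at 55% of that stretch. On the position: the blind forecast that the transition state would be late does not hold: judged by how far the bond changes have come, the transition state is central.

What is left to look at beyond the top is the ring itself, with N1 and C3 now drawn as neighbours. Close to the end of the stretch the calculation has this point: 98% into the stretch of the path in which the bonds change, the electronic energy at B3LYP-D3(BJ)/def2-SVP in the gas phase stands at 27.7 kcal/mol above the minimum at the reactant end of the path; C3-N1 is 1.63 Å long (bond order 0.82).

Does the path pause anywhere between the two ends? On its shape: the blind forecast that the path would run in one stage holds: the path has a single stage.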